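The structures can be read atom by atom. In `[CH:9]#[N+:5][N-:6]c1ccccc1` a phenyl group stands on N6, which bears the formal negative charge. N6 is bonded to N5, which bears the formal positive charge, and N5 is joined by a triple bond to C9, a carbon that carries one hydrogen. In `[CH:1]#[C:3]OC` a methoxy group stands on C3 through its oxygen, and C3 is joined by a triple bond to C1, which also carries one hydrogen. The reaction as drawn is `c1ccc([N-:6][N+:5]#[CH:9])cc1.CO[C:3]#[CH:1]>>CO[c:3]1[cH:9][n:5][n:6](-c2ccccc2)[cH:1]1`. The step drawn here, read from left to right, is a 1,3-dipolar cycloaddition of a nitrile imine to an alkyne.

Two bonds form, C9-C3 and N6-C1. C9-C3 joins the carbon with one hydrogen in the three-atom chain to the carbon with the methoxy group in the other molecule. N6-C1 joins the nitrogen with the phenyl group to the carbon with one hydrogen. The drawn product has a five-membered ring made of C9, N5, N6, C1 and C3, with the phenyl group on N6 and the methoxy group on C3, and its formula carries no formal charges. Open at this stage are the place of the transition state on the path, its height, and the way the two new bonds share the change.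

What follows is electronic energy at B3LYP-D3(BJ)/def2-SVP in the gas phase, with each barrier counted from the complex of the two partners, wherever nothing else is named. The bond orders are of Wiberg's kind, in the IAO basis and the charges are IAO charges.

Where does the transition state lie? The transition state is reached at 16% of the stretch of the path in which the bonds change. How far have the two forming bonds changed at that point? The two forming bonds have made 15% of their change in bond order at the transition state, on average: by that measure (under 40% early, over 60% late) it is early; where it lies on the way, in per cent of the stretch, is another measure. And how high does it stand? The climb to it comes to a barrier of 10.4 kcal/mol in electronic energy above the complex of the two partners at B3LYP-D3(BJ)/def2-SVP in the gas phase. Beside that figure the calculation places a barrier of 12.2 kcal/mol in electronic energy above the complex of the two partners at ωB97M-V/def2-TZVP//B3LYP-D3(BJ)/def2-SVP in the gas phase.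

The atoms to look at now are C9 and C3, then N6 and C1. 26% of the way along the stretch of the path in which the bonds change, the electronic energy at B3LYP-D3(BJ)/def2-SVP in the gas phase lies 7.9 kcal/mol above the complex of the two partners; C9-C3 measures 2.04 Å (bond order 0.43), N6-C1 measures 2.55 Å (0.27).

Do the two new bonds change together or one after the other? Along the path C9-C3 changes before N6-C1. C9-C3 reaches half of its change at 35% of the stretch of the path in which the bonds change, and N6-C1 reaches half of its change at 53% of that stretch.

The same two bonds, C9-C3 and N6-C1, are the ones to read again. 76% of the way along the stretch of the path in which the bonds change, the electronic energy at B3LYP-D3(BJ)/def2-SVP in the gas phase lies 48.1 kcal/mol below the complex of the two partners; C9-C3 measures 1.47 Å (bond order 1.09), N6-C1 measures 1.88 Å (0.86). From the point at 76% of that stretch the energy has 59.3 kcal/mol yet to fall to the minimum at the product end of the path. The step has a reaction energy of -107.4 kcal/mol in electronic energy between the minima at the two ends of the path at B3LYP-D3(BJ)/def2-SVP in the gas phase.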